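In `C1CC1[C:1]1=[CH:4][CH:5]=[CH:6][CH2:9][S:2]1>>C1CC1[C:1](=[S:2])/[CH:4]=[CH:5]\[CH:6]=[CH2:9]`, one bond has to be broken, S2-C9, and no pair of atoms that stands apart in the reactant has to be joined. The remaining changes lie within the chain of atoms that links S2 to C9. S2-C1 rises to a double bond, C5-C4 rises to a double bond and C9-C6 rises to a double bond, whereas C6-C5 drops to a single bond and C4-C1 drops to a single bond. The six-membered ring of the reactant holds one sulfur atom. Read around the ring, S2 is bonded to C1 and C9, C1 to C4, C4 to C5, C5 to C6, and C6 to C9. A cyclopropyl group stands on C1 and is carried unchanged into the open chain, where C1 bears the sulfur as a thiocarbonyl and C9 is a methylene end. In that chain S2 is bonded to C1 alone, and the carbons run C1, C4, C5, C6, C9 in a line. The step drawn here, read from left to right, is a six-electron ring opening of a 2H-thiopyran, in which the bond from sulfur to the saturated ring carbon breaks, to an open-chain thiocarbonyl compound with a cis middle double bond.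

The discussion claims nothing beyond this one computed path, and it puts three matters to that path: the state of S2-C9 at the midpoint of the bond changes, the place of the transition state, and the height of the barrier. For the bonds, charges are IAO charges and bond orders are Wiberg bond orders in the IAO basis. Where energies enter, the level is B3LYP-D3(BJ)/def2-SVP in the gas phase, the energies are given in electronic energy and a barrier is counted from the minimum at the reactant end of the path, unless something else is named.

What does S2-C9 look like at the midpoint of the bond changes? 50% into the stretch of the path in which the bonds change, the electronic energy at B3LYP-D3(BJ)/def2-SVP in the gas phase stands at 22.6 kcal/mol above the minimum at the reactant end of the path; S2-C9 is 2.40 Å long (bond order 0.55). At what point is the change in S2-C9 itself midway? S2-C9 has made half of its change by 52% of the stretch of the path in which the bonds change. Where does the transition state lie? The transition state is reached at 68% of that stretch. How far has the bond change come there? Judged by how far the bond change has come at the transition state, 71% (under 40% early, over 60% late), the transition state is late; the per cent of the stretch says where it lies on the way, which is another measure. The path runs in one stage.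

How high is the barrier? The calculation finds a barrier that comes to 24.0 kcal/mol above the minimum at the reactant end of the path, in electronic energy at B3LYP-D3(BJ)/def2-SVP in the gas phase. Next to that comes a barrier that comes to 31.7 kcal/mol above the minimum at the reactant end of the path, in electronic energy at ωB97M-V/def2-TZVP//B3LYP-D3(BJ)/def2-SVP in the gas phase.

Beyond the transition state, S2-C9 remains the bond to look at. 75% into the stretch of the path in which the bonds change, the electronic energy at B3LYP-D3(BJ)/def2-SVP in the gas phase stands at 23.8 kcal/mol above the minimum at the reactant end of the path; S2-C9 is 2.63 Å long (bond order 0.26). The path goes on beyond the point at 75% of that stretch: the energy there is still 5.7 kcal/mol above the minimum at the product end of the path. The step carries an 18.1 kcal/mol reaction energy between the minima at the two ends of the path, in electronic energy at B3LYP-D3(BJ)/def2-SVP in the gas phase.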